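Take the two structures in front of you and read off what sits on the reacting atoms. One partner is `C[C:9]#[CH:7]`. You have a triple bond between C7 and C9; C7 carries one hydrogen, and C9 carries a methyl group. The other partner is `c1cncc([S:2][OH:5])c1`. Its sulfur, S2, sits directly on a pyridine ring, with one ring carbon between that position and the ring nitrogen. S2 also holds O5, and O5 holds H5.

Now the whole step as drawn: `C[C:9]#[CH:7].c1cncc([S:2][OH:5])c1>>C/[CH:9]=[CH:7]/[S@@:2](c1cccnc1)=[O:5]`.

As drawn, from left to right, this step is a syn addition of a sulfenic acid to an alkyne over five centres, giving the vinyl sulfoxide.

What has to change? Read the labels on both sides. Two bonds form, C9-H5 and C7-S2, and one breaks, O5-H5. On the right-hand side C9 still has its methyl group and now holds the former H5 as well. C7 still has its hydrogen and now holds S2. The pyridine ring stays on S2, and S2 keeps O5.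

You need two conventions from here on. Here the level is B3LYP-D3(BJ)/def2-SVP in the gas phase, energies are told in electronic energy and a barrier is measured from the complex of the two partners, save where something else is named. Also, the bond orders are of Wiberg's kind, in the IAO basis.

Look at H5 and at the pair S2 and C7: the point at 1% of the stretch of the path in which the bonds change has an electronic energy at B3LYP-D3(BJ)/def2-SVP in the gas phase of 9.2 kcal/mol above the complex of the two partners, with 1.93 Å for C9-H5 (bond order 0.06), 2.74 Å for C7-S2 (0.07), 0.99 Å for O5-H5 (0.79).

Where does the transition state lie? The transition state is reached at 42% of the stretch of the path in which the bonds change.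

How high is it? The climb comes out as a 21.8 kcal/mol barrier at B3LYP-D3(BJ)/def2-SVP in the gas phase, in electronic energy, above the complex of the two partners. Right beside it stands a 24.6 kcal/mol barrier at ωB97M-V/def2-TZVP//B3LYP-D3(BJ)/def2-SVP in the gas phase, in electronic energy, above the complex of the two partners.

Does this saddle point count as early, central or late? Early or late is judged here by the bond orders: on average the three forming and breaking bonds have come 42% of their way at the transition state (early under 40%, late over 60%), which makes it central; the place on the way, in per cent of the stretch, is a second measure.

Stay with H5 now, the atom that passes from oxygen to carbon. Of its two bonds, O5-H5 and C9-H5, which has come further at the transition state? O5-H5 and C9-H5 are about equally far along at the transition state.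

And along the path, do these two change together or one after the other? Along the path O5-H5 and C9-H5 change together.

What about C7-S2, the other new bond? C7-S2 has made half of its change by 44% of the stretch of the path in which the bonds change.

The path has a single stage.

Look again at H5 and at the pair S2 and C7: the point at 49% of the stretch of the path in which the bonds change has an electronic energy at B3LYP-D3(BJ)/def2-SVP in the gas phase of 18.1 kcal/mol above the complex of the two partners, with 1.17 Å for C9-H5 (bond order 0.66), 2.34 Å for C7-S2 (0.53), 1.46 Å for O5-H5 (0.23).

The path goes on beyond the point at 49% of that stretch: the energy there is still 30.5 kcal/mol above the minimum at the product end of the path.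

The calculation gives a reaction energy of -12.4 kcal/mol at B3LYP-D3(BJ)/def2-SVP in the gas phase, in electronic energy, between the minima at the two ends of the path. The def2-SVP basis is too small for the bonds of oxidised sulfur. On the same geometries the more reliable ωB97M-V/def2-TZVP gives this step a reaction energy of -20.0 kcal/mol.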